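In `C[Si:4](C)(C)[C:5](C1CCCC1)=[O:1]>>C[Si:4](C)(C)[O:1][C:5]C1CCCC1`, Si4-O1 has to be made and Si4-C5 has to be broken. As drawn, from left to right, this step is a 1,2-shift of silicon from carbon to oxygen in an acylsilane.

What stands on the left? The acylsilane has a carbonyl group in which C5 is double-bonded to O1. The other two bonds of C5 go to Si4 and to a carbon of a cyclopentyl group. Si4 carries three methyl groups beside C5, and the ring carbon bound to C5 carries one hydrogen. O1 is bonded to C5 alone. The cyclopentyl ring holds five carbons.

What stands on the right? The product is a carbene. O1 is bonded to two atoms, Si4 and C5, and links them. C5 has two neighbours, O1 and the ring carbon, and it bears no hydrogen.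

What happens to the bond between C5 and O1? C5-O1 drops to a single bond. Counting the double bond twice, C5 has four bonds on the left and two on the right. Neither side carries a formal charge.

Electronic energies in the gas phase are used throughout; both levels are run on one set of geometries, from B3LYP-D3(BJ)/def2-SVP; by reaction energy is meant the difference between the reactant and the product, each at its lowest located minimum. From B3LYP-D3(BJ)/def2-SVP to B3LYP-D3(BJ)/def2-TZVP this step's reaction energy goes from 30.6 kcal/mol to 26.7 kcal/mol; the shift is -3.9 kcal/mol. Among the 105 steps counted for this class, the shift has a median of -3.7 kcal/mol, eight of ten from -4.2 kcal/mol to -3.3 kcal/mol; this step, one of those counted, lies inside that span. Given a further step of the class, the class's rule gives its reaction energy at B3LYP-D3(BJ)/def2-TZVP as the one at B3LYP-D3(BJ)/def2-SVP less 3.7 kcal/mol, usually to within 0.5 kcal/mol (how far the span above reaches from its median); it is the shift's spread that the margin measures: how near either level comes to the true value is another matter. This step by the rule: 30.6 kcal/mol less 3.7 kcal/mol comes to 26.9 kcal/mol; the value computed at B3LYP-D3(BJ)/def2-TZVP is 26.7 kcal/mol; 0.2 kcal/mol apart, inside the margin.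

How often such an estimate holds was counted on some computed cases of the class; for further cases it may hold less often.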